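Here is the step as drawn: `C=[C:4](C)[N:8](O)[CH2:3][N:6](C)C>>O[N:8]=[CH2:3].C=[C:4](C)[N:6](C)C`.

I start with the bonds. N6-C4 forms. C4-N8 breaks. N6-C3 breaks. C3-N8 rises to a double bond.

Now I read the atoms. C3 is a methylene carbon between N8 and N6. C4 carries a methyl group, a methylene end and N8. N8 carries a hydroxyl group. N6 carries two methyl groups. So N6 leaves C3 and ends up on C4, while N8 leaves C4 and stays on C3. One molecule goes in and two come out. One product holds C3, N8 and the hydroxyl group. The other holds C4 and N6, with both methyl groups still on N6. At the saddle point the reacting atoms form a ring of four atoms: N6, C4, N8 and C3.

The structures are done. I turn to the energy. The saddle point and the minima on both sides were optimised at B3LYP-D3(BJ)/def2-SVP. The other levels are single points on those geometries. Two questions are open. What does each change of level do to the barrier? How high is the barrier at each level? For the energies, the level is B3LYP-D3(BJ)/def2-SVP in the gas phase and the energies are given in electronic energy, unless something else is named; a barrier is counted from the minimum at the reactant end of the path.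

I take the shifts now, one level after the other. Going from B3LYP-D3(BJ)/def2-SVP to M06-2X/def2-TZVP//B3LYP-D3(BJ)/def2-SVP, in electronic energy in the gas phase, lowers the barrier, counted from the minimum at the reactant end of the path, by 2.8 kcal/mol. I return to the geometry's own level for the next shift: going from B3LYP-D3(BJ)/def2-SVP to ωB97M-V/def2-TZVP//B3LYP-D3(BJ)/def2-SVP, in electronic energy in the gas phase, lowers the barrier, counted from the minimum at the reactant end of the path, by 4.0 kcal/mol.

I turn to the barriers themselves, opening with the geometry's own level and keeping the same order. For this saddle point, the barrier in electronic energy above the minimum at the reactant end of the path in the gas phase, always with the saddle point and the minima on both sides as optimised at B3LYP-D3(BJ)/def2-SVP, comes to 64.0 kcal/mol at B3LYP-D3(BJ)/def2-SVP, 61.1 kcal/mol at M06-2X/def2-TZVP and 59.9 kcal/mol at ωB97M-V/def2-TZVP.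

One question remains. What is the reaction energy at each level? The step as drawn carries a reaction energy of -0.1 kcal/mol in electronic energy between the minima at the two ends of the path at B3LYP-D3(BJ)/def2-SVP in the gas phase. Next I note a reaction energy of 2.3 kcal/mol in electronic energy between the minima at the two ends of the path at M06-2X/def2-TZVP//B3LYP-D3(BJ)/def2-SVP in the gas phase. I close the list with a reaction energy of 1.0 kcal/mol in electronic energy between the minima at the two ends of the path at ωB97M-V/def2-TZVP//B3LYP-D3(BJ)/def2-SVP in the gas phase.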